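Question: how far does the computed barrier of this step differ from one level of theory to another?

In `C[c:5]1[n:7][n:6][cH:3][n:4][n:2]1.CO/[CH:9]=[CH:11]/C=O>>CO[C@@H:9]1[C@H:3]2[N:6]=[N:7][C@:5](C)([N:2]=[N:4]2)[C@H:11]1C=O`, the six-membered ring holds four nitrogen atoms and two carbon atoms; a methyl group sits on C5 and a hydrogen on C3, with N2 and N7 next to C5, and N4 and N6 next to C3. On the open-chain partner, a methoxy group sits on C9 and the carbonyl group on C11, and C9 and C11 are joined by a double bond. As drawn, from left to right, this step is a Diels-Alder reaction of an azine with an alkene or allene. Two bonds form, C5-C11 and C3-C9, so C9 and C11 come to bridge C3 and C5. In the product as drawn, C11-C9 is a single bond, and N2-N4 and N7-N6 are double bonds. The saddle point has the s-trans shape, with the oxygen of the carbonyl group on C11 on the side of its bond to C11 away from the double bond C11-C9.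

The saddle point and the minima on both sides were optimised at B3LYP-D3(BJ)/def2-SVP; every other level here is a single point on those geometries. What does each single point do to the barrier? How high is the barrier at each level? And where does the reaction energy stand at each?

The setting, unless another is named: electronic energy, B3LYP-D3(BJ)/def2-SVP, the gas phase, with a barrier measured from the separated molecules. Taking the other levels one at a time, from B3LYP-D3(BJ)/def2-SVP to B3LYP/6-31G(d)//B3LYP-D3(BJ)/def2-SVP the barrier, counted from the separated molecules, rises by 10.2 kcal/mol; both barriers are in electronic energy in the gas phase. Next, from B3LYP-D3(BJ)/def2-SVP to B3LYP-D3(BJ)/def2-TZVP//B3LYP-D3(BJ)/def2-SVP the barrier, counted from the separated molecules, rises by 4.8 kcal/mol; both barriers are in electronic energy in the gas phase. With the third single point, from B3LYP-D3(BJ)/def2-SVP to ωB97M-V/def2-TZVP//B3LYP-D3(BJ)/def2-SVP the barrier, counted from the separated molecules, rises by 3.7 kcal/mol; both barriers are in electronic energy in the gas phase. For the fourth, from B3LYP-D3(BJ)/def2-SVP to ωB97X-D/6-311+G(d,p)//B3LYP-D3(BJ)/def2-SVP the barrier, counted from the separated molecules, rises by 3.5 kcal/mol; both barriers are in electronic energy in the gas phase.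

Now the barriers themselves, level by level. The barrier in electronic energy above the separated molecules in the gas phase, always with the saddle point and the minima on both sides as optimised at B3LYP-D3(BJ)/def2-SVP, comes to 16.6 kcal/mol at B3LYP-D3(BJ)/def2-SVP, 26.8 kcal/mol at B3LYP/6-31G(d), 21.4 kcal/mol at B3LYP-D3(BJ)/def2-TZVP, 20.3 kcal/mol at ωB97M-V/def2-TZVP and 20.1 kcal/mol at ωB97X-D/6-311+G(d,p).

The reaction energies come in the same order of levels. The geometry's own level yields a reaction energy of -7.9 kcal/mol in electronic energy between the separate, relaxed molecules of the two sides at B3LYP-D3(BJ)/def2-SVP in the gas phase. Next stands a reaction energy of 0.7 kcal/mol in electronic energy between the separate, relaxed molecules of the two sides at B3LYP/6-31G(d)//B3LYP-D3(BJ)/def2-SVP in the gas phase. The third entry is a reaction energy of -2.3 kcal/mol in electronic energy between the separate, relaxed molecules of the two sides at B3LYP-D3(BJ)/def2-TZVP//B3LYP-D3(BJ)/def2-SVP in the gas phase. The fourth is a reaction energy of -12.7 kcal/mol in electronic energy between the separate, relaxed molecules of the two sides at ωB97M-V/def2-TZVP//B3LYP-D3(BJ)/def2-SVP in the gas phase. The calculation closes with a reaction energy of -11.4 kcal/mol in electronic energy between the separate, relaxed molecules of the two sides at ωB97X-D/6-311+G(d,p)//B3LYP-D3(BJ)/def2-SVP in the gas phase.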